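`C[N+:4]([B-:2](F)(F)[CH2:8][C:3](C1CCC1)=[CH2:7])=[CH2:5]`

The ring in which the bonds change runs through six atoms, B2, C8, C3, C7, C5 and N4, in the reaction `C[N+:4]([B-:2](F)(F)[CH2:8][C:3](C1CCC1)=[CH2:7])=[CH2:5]>>C[N:4]([B:2](F)F)[CH2:5][CH2:7][C:3](C1CCC1)=[CH2:8]`. The step drawn here, read from left to right, is a transfer of the allyl group from boron to the imine carbon within the adduct of an allylborane with an imine, over a ring of six, giving an aminoborane. On the left, C8 is bonded to B2, C3 carries a double bond to C7, and N4 carries a double bond to C5. N4 has a formal plus charge and B2 a formal minus charge. Two fluorine atoms stand on B2, a methyl group on N4 and a cyclobutyl group on C3. Comparing the two sides, C7-C5 forms and C8-B2 breaks. C3-C8 rises to a double bond, while C7-C3 and N4-C5 each drop to a single bond. None of this says how the changes are spaced along the path. What has to be known? How long are the two key bonds at the saddle point, how far has each come, and how high is the climb?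

Progress needs a yardstick: bond orders are Wiberg bond orders in the IAO basis and charges are IAO charges, at B3LYP-D3(BJ)/def2-SVP. The optimised saddle point has 2.09 Å for C7-C5 and 1.77 Å for C8-B2 at the transition state. The reactant has C8-B2 measuring 1.64 Å at the reactant end of the path. How far has each bond come? C7-C5 stands at 42% of its change in bond order at the transition state, and C8-B2 stands at 24% of its change in bond order. What happens to that gap along the path? Along the path C8-B2 lags behind C7-C5. Does an intermediate separate the two events? In the calculation, the path has a single stage. And what of the double bond that has to move? The saddle point has a bond order of 1.24 for C3-C8 at the transition state and a bond order of 1.44 for C7-C3. Which motion carries the structure across? It has a single imaginary frequency of 320i cm-1, and C7-C5 makes up 87% of the stretching of the two forming and breaking bonds in the imaginary mode. Where between reactant and product does this structure lie? Here the saddle point is early, and on average the two forming and breaking bonds stand at 33% of their change in bond order at the transition state.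

Only now can the energy be asked about. Throughout, unless the sentence names something else, read every energy as electronic energy at ωB97M-V/def2-TZVP on geometries from B3LYP-D3(BJ)/def2-SVP in the gas phase and every barrier as measured from the reactant at its lowest located minimum. How high is the climb? The calculation gives a barrier of 7.1 kcal/mol in electronic energy above the reactant at its lowest located minimum at ωB97M-V/def2-TZVP//B3LYP-D3(BJ)/def2-SVP in the gas phase. And where does the step end? It closes with a reaction energy that comes to -24.7 kcal/mol in electronic energy between the reactant and the product, each at its lowest located minimum at ωB97M-V/def2-TZVP//B3LYP-D3(BJ)/def2-SVP in the gas phase.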